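One partner, `O=[N+]([O-])c1ccc([C:7]#[N+:2][CH2-:9])cc1`, offers a chain of three reacting atoms. C7 carries the nitrophenyl group and is triple-bonded to N2, which bears a formal positive charge, and C9 is a methylene end with a formal negative charge. The other partner, `CS[C:8]#[CH:4]`, is an alkyne: C8 carries the methylthio group, and C4 carries a hydrogen. Each partner thus has one substituted end, C7 and C8, and one unsubstituted end, C9 and C4. Two new carbon-carbon bonds must form, and the ends can pair in two ways. On the substituted carbon at substituted carbon path, C7-C8 forms and C9-C4 forms, as drawn in `O=[N+]([O-])c1ccc([C:7]#[N+:2][CH2-:9])cc1.CS[C:8]#[CH:4]>>CS[C:8]1=[CH:4][CH2:9][N:2]=[C:7]1c1ccc([N+](=O)[O-])cc1`, and the ring is `CS[C:8]1=[CH:4][CH2:9][N:2]=[C:7]1c1ccc([N+](=O)[O-])cc1`. On the substituted carbon at unsubstituted carbon path, C7-C4 forms and C9-C8 forms, as drawn in `O=[N+]([O-])c1ccc([C:7]#[N+:2][CH2-:9])cc1.CS[C:8]#[CH:4]>>CS[C:8]1=[CH:4][C:7](c2ccc([N+](=O)[O-])cc2)=[N:2][CH2:9]1`, and the ring is `CS[C:8]1=[CH:4][C:7](c2ccc([N+](=O)[O-])cc2)=[N:2][CH2:9]1`. Both rings have five atoms, and in both the triple bonds C7-N2 and C8-C4 of the partners stand as double bonds.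

From these structures the forecaster reasoned that sulfur would donate into the triple bond. It expected that C4 would be the electron-rich end of the alkyne and that C8 would best carry the charge arriving with a nucleophile. The methylene end C9 should act as the nucleophile, and the nitrophenyl group should make C7 electrophilic. The forecaster argued that the pairing of C9 with C8 and C7 with C4 would match both bonds electronically. The other pairing would put two substituted carbons together and would be electronically mismatched. The forecaster expected that the substituted carbon at unsubstituted carbon path would have the lower barrier, and it reasoned that the two effects would add to each other and open a gap between the barriers.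

Energies are given in electronic energy at ωB97M-V/def2-TZVP//B3LYP-D3(BJ)/def2-SVP in the gas phase and a barrier is counted from the separated molecules, unless something else is named. The blind forecast that the substituted carbon at unsubstituted carbon path would have the lower barrier does not hold: the barrier in electronic energy above the separated molecules at ωB97M-V/def2-TZVP//B3LYP-D3(BJ)/def2-SVP in the gas phase on the substituted carbon at unsubstituted carbon path, 5.4 kcal/mol, is higher than that on the substituted carbon at substituted carbon path, 4.2 kcal/mol. As for the size of the gap, the blind forecast of 3.0 kcal/mol for the gap by which the substituted carbon at unsubstituted carbon path would lie below the other, both barriers taken in electronic energy above the separated molecules at ωB97M-V/def2-TZVP//B3LYP-D3(BJ)/def2-SVP in the gas phase, came out 4.2 kcal/mol too large. The substituted carbon at substituted carbon path is favoured over the substituted carbon at unsubstituted carbon path, of the paths computed, and the barrier in electronic energy above the separated molecules at ωB97M-V/def2-TZVP//B3LYP-D3(BJ)/def2-SVP in the gas phase of the substituted carbon at unsubstituted carbon path lies 1.2 kcal/mol above that of the substituted carbon at substituted carbon path.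

The next question is what the two transition states look like. In each, the reacting atoms C7, N2, C9, C8 and C4 form a ring of five atoms. How far have the new bonds come in each? Bond orders are Wiberg bond orders in the IAO basis, at B3LYP-D3(BJ)/def2-SVP. For the pairing of C7 with C8, C7-C8 at the transition state of the substituted carbon at substituted carbon path, 2.50 Å, is longer than C9-C4, 2.43 Å. In bond order, C7-C8 has made 16% of its change in bond order at the transition state of the substituted carbon at substituted carbon path, and C9-C4 has made 21% of its change in bond order. For the pairing of C7 with C4, C9-C8 at the transition state of the substituted carbon at unsubstituted carbon path, 2.71 Å, is longer than C7-C4, 2.30 Å. In bond order, C7-C4 has made 21% of its change in bond order at the transition state of the substituted carbon at unsubstituted carbon path, and C9-C8 has made 15% of its change in bond order. The transition state is early in both paths.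

Now the reaction energies of the two ring closures. The reaction energy in electronic energy between the separate, relaxed molecules of the two sides at ωB97M-V/def2-TZVP//B3LYP-D3(BJ)/def2-SVP in the gas phase on the substituted carbon at unsubstituted carbon path, -101.1 kcal/mol, is lower than that on the substituted carbon at substituted carbon path, -98.0 kcal/mol. The barrier in electronic energy above the separated molecules at B3LYP-D3(BJ)/def2-SVP in the gas phase on the substituted carbon at substituted carbon path, 1.4 kcal/mol, and that on the substituted carbon at unsubstituted carbon path, 1.8 kcal/mol, are about the same.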